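Here is the step on the board, `C[C:5](C)([C:4]#[CH:2])[O:9][S@@:1](=O)C(F)(F)F>>C[C:5](C)=[C:4]=[CH:2][S@:1](=O)(C(F)(F)F)=[O:9]`: C2-S1 has to form and C5-O9 has to break. As drawn, from left to right, this step is a [2,3] rearrangement of a propargyl sulfinate to an allenyl sulfone.

Let us read the left side slowly. C5 carries two methyl groups, the alkyne through C4, and O9. O9 links C5 to S1, and S1 bears another oxygen and the trifluoromethyl group. C2 is the alkyne's end carbon, with its one hydrogen. On the right, S1 sits on C2, O9 stands on S1 as a sulfone oxygen, and C5, C4 and C2 make up the allene. So C2-C4 drops from a triple to a double bond, C4-C5 gains double-bond character, and O9-S1 gains double-bond character too.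

That leaves us with questions. Does one event carry both bonds, or does the path stop at an intermediate on the way? Where does the charge go? How high is the climb?

We take the path itself to begin with. The path has a single stage. The reacting atoms C2, C4, C5, O9 and S1 form a ring of five atoms at the transition state, with lengths of 2.45 Å for C2-S1 and 2.04 Å for C5-O9 at the transition state. For scale, we write beside them C5-O9 measuring 1.46 Å at the reactant end of the path and C2-S1 measuring 1.79 Å at the product end of the path. The saddle point has a single imaginary frequency of 291i cm-1, and of the stretching of the two forming and breaking bonds in the imaginary mode, C5-O9 makes up 64%.

For the progress of each bond, a word on our measures: the charges are IAO charges and the bond orders are of Wiberg's kind, in the IAO basis, at B3LYP-D3(BJ)/def2-SVP. Which of the two bonds has come further? C2-S1 stands at 30% of its change in bond order at the transition state, and C5-O9 stands at 63% of its change in bond order. As for the sequence, along the path C5-O9 changes before C2-S1. And where between the two ends do we stand? The two forming and breaking bonds have made 46% of their change in bond order on average at the transition state, and the transition state is central. What of the alkyne at this point? The saddle point has a C2-C4 bond order of 2.45 at the transition state and a C4-C5 bond order of 1.33.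

Now the charge, atom by atom. On O9 we set O9 with a charge of -0.57 e at the reactant end of the path beside O9 with a charge of -0.77 e at the transition state. On S1 the pair is S1 with a charge of 1.21 e at the reactant end of the path and S1 with a charge of 1.41 e at the transition state. On C5 it is C5 with a charge of 0.23 e at the reactant end of the path and C5 with a charge of 0.21 e at the transition state.

So to the height of the climb. Unless something else is named, barriers are counted from the reactant at its lowest located minimum and given in free energy (harmonic, 1 M), in the gas phase, at ωB97M-V/def2-TZVP//B3LYP-D3(BJ)/def2-SVP. The calculation arrives at a 29.9 kcal/mol barrier above the reactant at its lowest located minimum, in free energy (harmonic, 1 M) at ωB97M-V/def2-TZVP//B3LYP-D3(BJ)/def2-SVP in the gas phase. And with a continuum around the molecule? Going from the gas phase to the SMD (solvation model based on density) continuum model of acetonitrile at B3LYP-D3(BJ)/def2-SVP, in electronic energy, lowers the barrier, counted from the reactant at its lowest located minimum, by 2.7 kcal/mol.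

Where does the step end? For the two ends of the path, the calculation has a -11.5 kcal/mol reaction energy between the reactant and the product, each at its lowest located minimum, in free energy (harmonic, 1 M) at ωB97M-V/def2-TZVP//B3LYP-D3(BJ)/def2-SVP in the gas phase.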